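A: The forecaster had the drawn structures and the list of changing bonds, and it had none of the calculated numbers. The reaction as drawn is `[c:8]1(ccc2c(n1)ccc(c2)-c1ccc(nc1)C)[O-:3].c1c(F)ccc(c1)[CH2:4][Br:6]>>c12c(cc(-c3cnc(C)cc3)cc1)cc[c:8]([O:3][CH2:4]c1ccc(cc1)F)n2.[Br-:6]`.

B: What can be read off that drawing?

A: O3 bears the negative charge of the substrate and is bonded to C8, a ring carbon next to the ring nitrogen. C4 is the methylene carbon of the fluorobenzyl bromide, and it is bonded to Br6. O3-C4 forms, C4-Br6 breaks, and bromide leaves as the anion.

A: The change drawn is a halide displacement at carbon by an aryloxide.

B: What did the forecaster make of the oxygen?

A: The forecaster reasoned that the charge of O3 was spread over the ring nitrogen and the aromatic system. It expected a softer nucleophile than a simple alkoxide, and it thought that this would raise the barrier somewhat.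

B: Was anything expected to work the other way?

A: The forecaster argued that the benzylic carbon would help the transition state through overlap with its ring. It also judged bromide an excellent leaving group.

B: And the geometry?

A: The forecaster reasoned that bromide was a much weaker base than this oxygen anion. It expected a transition state with both changing bonds long. From these grounds the forecaster inferred a value for the barrier and a length for each of O3-C4 and C4-Br6.

B: Then to the calculation. How high is the step?

A: The zero is the complex of both partners, with gas-phase electronic energy, except where stated. The geometries and energies were produced by the neural network potential OrbMol v2. The step comes out with a barrier of 13.2 kcal/mol. The blind forecast of 9.0 kcal/mol for the barrier ended up 4.2 kcal/mol too low. The path started from a single initial conformer.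

B: What does the saddle point look like?

A: GFN2-xTB gave the Wiberg bond orders and the charges. The saddle point shows O3-C4 with a bond order of 0.28 at the saddle, C4-Br6 with a bond order of 0.50 and C8-O3 with a bond order of 1.40. Its three reacting atoms stand with O3-C4-Br6 at 167° in the transition structure.

B: Where does the charge sit between the two partners?

A: The substrate has given up charge at the transition state, and the fluorobenzyl bromide has taken up charge at the transition state.

B: Now the distances, the breaking bond to begin with.

A: The calculation returns C4-Br6 measuring 1.98 Å at the path's start, and the saddle point has C4-Br6 measuring 2.45 Å in the transition structure, and the guess of 2.35 Å for C4-Br6 was 0.10 Å too short.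

B: And the forming bond?

A: The product has O3-C4 measuring 1.45 Å at the path's end, and the saddle point shows an O3-C4 separation of 2.08 Å at the saddle. On this distance, the forecast of 2.02 Å for O3-C4 came out 0.06 Å too short. The potential was built to copy ωB97M-V with def2-TZVPD.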